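I start with the two molecules as drawn. The diene is `CO/[CH:6]=[CH:7]/[CH:2]=[CH2:3]`. A methoxy group sits on C6, and C3 is a plain methylene end. The other molecule is `C/[CH:8]=[CH:5]/[N+](=O)[O-]`. Its nitro group sits on C5, and a methyl group sits on C8.

Now I look at the product, `CO[C@H:6]1[CH:7]=[CH:2][CH2:3][C@@H:8](C)[C@@H:5]1[N+](=O)[O-]`. C3-C8 forms. C6-C5 forms. So a six-membered ring closes. The methoxy carbon ends up next to the nitro carbon, and the methylene end is joined to the methyl-bearing carbon. C2-C7 rises to a double bond. C3-C2 drops to a single bond. C7-C6 drops to a single bond. C8-C5 drops to a single bond.

At the saddle point the reacting atoms form a ring of six atoms, and the approach is exo.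

How high is the barrier? And how does that number differ from one level to another? I need a convention before any energy: the level is B3LYP-D3(BJ)/def2-SVP in the gas phase and the energies are given in electronic energy, unless something else is named; a barrier is counted from the separated molecules. All geometries, saddle point and minima alike, were optimised at that level. Every other level is a single point on them.

For the geometry's own level I note a barrier in electronic energy above the separated molecules at B3LYP-D3(BJ)/def2-SVP in the gas phase that comes to 6.1 kcal/mol. Beside it stands a reaction energy in electronic energy between the separate, relaxed molecules of the two sides at B3LYP-D3(BJ)/def2-SVP in the gas phase that comes to -40.9 kcal/mol.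

What does the dispersion term contribute? Leaving it out yields a barrier in electronic energy above the separated molecules at B3LYP/def2-SVP//B3LYP-D3(BJ)/def2-SVP in the gas phase that comes to 16.0 kcal/mol. Stated as a shift, at B3LYP-D3(BJ)/def2-SVP, in electronic energy, the D3(BJ) dispersion term lowers the barrier, counted from the separated molecules, by 9.9 kcal/mol.

Next I change the basis set only. The result is a barrier in electronic energy above the separated molecules at B3LYP-D3(BJ)/def2-TZVP//B3LYP-D3(BJ)/def2-SVP in the gas phase that comes to 10.8 kcal/mol. As a shift, set against B3LYP-D3(BJ)/def2-SVP, B3LYP-D3(BJ)/def2-TZVP//B3LYP-D3(BJ)/def2-SVP raises the barrier, counted from the separated molecules, by 4.7 kcal/mol, both in electronic energy in the gas phase.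

Back to the first basis set, with another functional. Here the calculation finds a barrier in electronic energy above the separated molecules at PBE0-D3(BJ)/def2-SVP//B3LYP-D3(BJ)/def2-SVP in the gas phase that comes to 5.0 kcal/mol. In this case, set against B3LYP-D3(BJ)/def2-SVP, PBE0-D3(BJ)/def2-SVP//B3LYP-D3(BJ)/def2-SVP lowers the barrier, counted from the separated molecules, by 1.1 kcal/mol, both in electronic energy in the gas phase.

Then the next name on my list, where set against B3LYP-D3(BJ)/def2-SVP, ωB97X-D/def2-SVP//B3LYP-D3(BJ)/def2-SVP raises the barrier, counted from the separated molecules, by 4.3 kcal/mol, both in electronic energy in the gas phase.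

One level is left, and set against B3LYP-D3(BJ)/def2-SVP, ωB97M-V/def2-TZVP//B3LYP-D3(BJ)/def2-SVP raises the barrier, counted from the separated molecules, by 8.7 kcal/mol, both in electronic energy in the gas phase.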